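Start at the reactant end of the path, with both partners intact and every bond as drawn: `Cl[C:4]#[N+:8][N-:9]c1ccccc1.C[C:2]#[C:6]c1ccco1>>C[c:2]1[c:4](Cl)[n:8][n:9](-c2ccccc2)[c:6]1-c1ccco1`.

The step drawn here, read from left to right, is a 1,3-dipolar cycloaddition of a nitrile imine to an alkyne.

As a synthetic chemist, I read the left side atom by atom. The chlorine sits on C4, and a triple bond ties C4 to N8. N8 carries the positive charge. N9, its neighbour, carries the negative charge and the phenyl ring. So the chain of C4, N8 and N9 is the part of this molecule that ends up in the new ring. The other partner has a triple bond between C2 and C6: C2 bears the methyl group, and C6 bears the furan ring.

On the right of the arrow stands a five-membered ring with the two nitrogens side by side. The chlorine, the methyl group, the phenyl ring and the furan ring are all still there, and no atom has been lost. Two bonds form. C4-C2 joins the chlorine-bearing carbon to the methyl-bearing carbon, and N9-C6 joins the phenyl-bearing nitrogen to the furan-bearing carbon.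

Three things are open for anyone planning this step: the height of the barrier, the place of the transition state, and the order of the two bond changes.

One note on the numbers: what follows is electronic energy at B3LYP-D3(BJ)/def2-SVP in the gas phase wherever nothing else is named, with each barrier counted from the complex of the two partners. Bond orders are Wiberg bond orders in the IAO basis.

How high is the climb out of the complex? The calculation gives a 7.4 kcal/mol barrier at B3LYP-D3(BJ)/def2-SVP in the gas phase, in electronic energy, above the complex of the two partners. Beside it stands a 10.9 kcal/mol barrier at ωB97M-V/def2-TZVP//B3LYP-D3(BJ)/def2-SVP in the gas phase, in electronic energy, above the complex of the two partners.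

Where on the way does the transition state lie? 13% of the stretch of the path in which the bonds change lies before the transition state. A second reading comes from the bonds: judged by how far the bond changes have come at the transition state, 12% on average (under 40% early, over 60% late), the transition state is early; the per cent of the stretch says where it lies on the way, which is another measure.

Do the two new bonds change as a pair, or one at a time? Along the path C4-C2 changes before N9-C6. Along the path the bonds change in one stage. In figures, C4-C2 is half changed at 36% of the stretch of the path in which the bonds change, and N9-C6 is half changed at 66% of that stretch.

Now look at the two pairs of atoms that are being joined, C4 with C2 and N9 with C6. Once 50% of the stretch of the path in which the bonds change lies behind, the electronic energy at B3LYP-D3(BJ)/def2-SVP in the gas phase has come to 18.0 kcal/mol below the complex of the two partners; C4-C2 measures 1.64 Å (bond order 0.92), N9-C6 measures 2.33 Å (0.39).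

Then look again at C4-C2 and N9-C6. Once 98% of that stretch lies behind, the energy has come to -79.0 kcal/mol; C4-C2 measures 1.44 Å (bond order 1.23), N9-C6 measures 1.45 Å (1.13).

The path goes on beyond the point at 98% of that stretch: the energy there is still 22.6 kcal/mol above the minimum at the product end of the path. The whole step comes to a -101.6 kcal/mol reaction energy at B3LYP-D3(BJ)/def2-SVP in the gas phase, in electronic energy, between the minima at the two ends of the path.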